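`[CH2:9]=[N+:7]=[N-:2].CC[C:3](C(=O)OC)=[CH2:1]`

Let us put the bonds on the board, and then walk the path. Two bonds have to be made: C9-C1 forms, and N2-C3 forms. Nothing is broken outright as drawn. C1-C3, the double bond of the alkene, drops to a single bond, and C9-N7, the double bond at the methylene end of the diazo partner, drops to a single bond as well.

Now the molecules. One partner is `[CH2:9]=[N+:7]=[N-:2]`, a chain of three atoms with a formal positive charge on N7 and a formal negative charge on N2. The other partner is `CC[C:3](C(=O)OC)=[CH2:1]`. Here C1 is the unsubstituted methylene end, and C3 carries both the ethyl group and the ester group. The product is `CC[C@:3]1(C(=O)OC)[N:2]=[N:7][CH2:9][CH2:1]1`, a ring of five atoms in which C3 has become a stereocentre bonded to N2, and C9 and C1 sit side by side as two methylene groups. At the saddle point the reacting atoms C9, N7, N2, C3 and C1 form a ring of five atoms, with the ester carbonyl group s-cis to the C1-C3 double bond.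

What do we want to know? Where on the path does the transition state lie? How high is it? And how do the two new bonds stand at points along the way?

We need our conventions on the board too. For the bonds, bond orders are Wiberg bond orders in the IAO basis and charges are IAO charges. For the energies, unless something else is named, an energy here is an electronic energy at B3LYP-D3(BJ)/def2-SVP in the gas phase, and a barrier is counted from the complex of the two partners.

We start on the reactant side and look at the two gaps, from C9 across to C1 and from N2 across to C3. In the calculation, 26% into the stretch of the path in which the bonds change, the electronic energy at B3LYP-D3(BJ)/def2-SVP in the gas phase stands at 11.6 kcal/mol above the complex of the two partners; C9-C1 is 2.30 Å long (bond order 0.25), N2-C3 is 2.55 Å long (0.13).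

Where is the top? On this scale, the transition state lies at 34% of the stretch of the path in which the bonds change, and judged by how far the bond changes have come, the transition state is early. Its height comes out as a barrier of 12.7 kcal/mol in electronic energy above the complex of the two partners at B3LYP-D3(BJ)/def2-SVP in the gas phase. Single-point energies on the same geometries put beside it a barrier of 14.7 kcal/mol in electronic energy above the complex of the two partners at ωB97M-V/def2-TZVP//B3LYP-D3(BJ)/def2-SVP in the gas phase.

Is there any stop on the way across? By the computed profile, the path runs in one stage.

Next we mark where each of the new bonds reaches its midpoint. For the carbon-carbon contact, C9-C1 is half changed at 40% of the stretch of the path in which the bonds change. For the nitrogen-carbon contact, N2-C3 is half changed at 59% of that stretch.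

That leaves the product end. There we look again at the same two distances, now as edges of the closing ring, and at where the energy stands relative to our starting complex. Close to the end of the path, 98% into the stretch of the path in which the bonds change, the electronic energy at B3LYP-D3(BJ)/def2-SVP in the gas phase stands at 21.0 kcal/mol below the complex of the two partners; C9-C1 is 1.55 Å long (bond order 0.98), N2-C3 is 1.68 Å long (0.83).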